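Student: What happens at the atoms of this step, and how far apart do its two barriers lie?

Tutor: Start with the drawing and with the groups on the reacting atoms: `Fc1ccc(/[N:8]=[CH:3]/[C:1]2=[C:4]([CH3:9])CCC2)cc1>>Fc1ccc([NH:8]/[CH:3]=[C:1]2/CCC[C:4]2=[CH2:9])cc1`. N8 carries an aryl ring with fluorine para to it, and it is double-bonded to C3, which bears one hydrogen of its own. C3 is joined to C1, a ring carbon with no hydrogen. C1 is double-bonded to C4, also free of hydrogen, and C4 carries the methyl carbon C9 with its three hydrogens, one of them named H9. As drawn, from left to right, this step is a [1,5] sigmatropic shift of hydrogen from a methyl group, cis to the imine carbon and facing the lone pair of nitrogen, to the nitrogen of a 1-azadiene, giving a dienamine.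

The ring that holds C1 and C4 has five members, all carbon, closed by three methylene groups. Reading from N8 along C3, C1 and C4, the chain shows double, single and double bonds, and C9 stands at its end, joined to C4 by a single bond. H9-C9 breaks and H9-N8 forms in the same step. In the chain, C3-N8 drops to a single bond, C1-C3 rises to a double bond, C4-C1 drops to a single bond and C9-C4 rises to a double bond. New in the product are a nitrogen that bears a hydrogen beside its aryl ring, and two double bonds outside the five-membered ring, on neighbouring ring atoms, one of them ending in a methylene group at C9.

The two barriers told here count from the reactant at its lowest located minimum; in this class one molecule passes through the saddle point; all at B3LYP-D3(BJ)/def2-SVP, geometries and harmonic frequencies too, as an ideal gas at 298.15 K and 1 atm. Zero-point energy, thermal enthalpy and entropy all change on the way up; the first two changes, and minus the temperature times the third, make the electronic barrier a free energy of activation. On this step a correction of -1.7 kcal/mol links the electronic barrier, 28.9 kcal/mol, to the barrier in free energy, 27.2 kcal/mol. 193 of this class's steps give a median correction of -1.8 kcal/mol; their middle four fifths span -2.2 kcal/mol to -1.2 kcal/mol; the step told here lies inside that range. Expect a further step's barrier in free energy to be its electronic barrier less 1.8 kcal/mol, with a margin of 0.6 kcal/mol, as in at least four of five counted steps of the class. The rule's answer for this step is 27.1 kcal/mol, the calculated barrier 27.2 kcal/mol; they part by 0.1 kcal/mol: inside the margin.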